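`c1ccc([C:9]([C:5]2=[C:2]([CH3:6])CCC2)=[O:3])cc1>>c1ccc(/[C:9](=[C:5]2\CCC[C:2]2=[CH2:6])[OH:3])cc1`

`C1C[C:2]([CH3:6])=[C:5]([C:9](C2CC2)=[O:3])C1>>C1C[C:2](=[CH2:6])/[C:5](=[C:9](/C2CC2)[OH:3])C1`

Read from left to right, both reactions drawn here are of one class: each is a [1,5] sigmatropic shift of hydrogen from a methyl group, cis to the carbonyl group, to the oxygen of an enone or enal, giving a dienol.

What stays the same in the phenyl member and the cyclopropyl member is the core: a five-membered carbon ring holding one double bond. The other three ring carbons are plain methylene groups, unchanged from start to end. C2, at one end of the ring double bond, carries a methyl group, C6. C5, at the other end, carries a ketone, with C9 as its carbon and O3 as its oxygen. In both reactions, H6-O3 forms and H6-C6 breaks: one hydrogen of the methyl group passes to the ketone oxygen. In the same step, C6-C2 rises to a double bond, C5-C9 rises to a double bond, C2-C5 drops to a single bond and C9-O3 drops to a single bond. The one change from member to member is the group on C9: a benzene ring in the phenyl member, a three-membered carbon ring in the cyclopropyl member. That group sits directly on C9, the atom shared by C5-C9 and C9-O3, and C9 stands next to O3, the atom that takes up the hydrogen. Each product is a dienol with a methylene group at C2 and a hydroxyl group on C9, and the phenyl or cyclopropyl group comes through unchanged.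

The geometries come from B3LYP-D3(BJ)/def2-SVP for both levels; at 1.0 kcal/mol or less a gap counts as too close to call; a barrier means, for both members, the height above the reactant at its lowest located minimum; the kind of energy and the medium stay the same throughout: electronic energy, in the gas phase.

At B3LYP-D3(BJ)/def2-SVP the barrier is 28.2 kcal/mol for the phenyl member and 29.6 kcal/mol for the cyclopropyl member; between the two lies a gap of 1.4 kcal/mol, the phenyl member being the lower.

At B3LYP-D3(BJ)/def2-TZVP one finds a barrier of 29.9 kcal/mol for the phenyl member and of 30.9 kcal/mol for the cyclopropyl member; the gap, 1.0 kcal/mol, is too close to call.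

From B3LYP-D3(BJ)/def2-SVP to B3LYP-D3(BJ)/def2-TZVP the phenyl member's barrier moves by +1.7 kcal/mol and the cyclopropyl member's by +1.3 kcal/mol; with its sign, as the cyclopropyl member's barrier less the phenyl member's, the gap reads +1.4 kcal/mol and then +1.0 kcal/mol: a move of 0.4 kcal/mol.

Among 199 counted pairs that 138 reactions of the class form, a single barrier moves by a median of 1.3 kcal/mol, the gap of a pair by a median of 0.2 kcal/mol, signs left aside; eight of ten gaps stay within 0.5 kcal/mol; 77 of the pairs have a gap that is called at B3LYP-D3(BJ)/def2-SVP: at B3LYP-D3(BJ)/def2-TZVP the order is kept in 59 of these, turned round in none and too close to call in 18; the class's count takes in this pair too.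

When a further pair of the class is taken up, the gap at B3LYP-D3(BJ)/def2-SVP stands for the gap at B3LYP-D3(BJ)/def2-TZVP, give or take 0.5 kcal/mol in eight cases of ten; against a gap's 0.2 kcal/mol, a barrier's own median move is 1.3 kcal/mol: twice as much or more; these numbers are on the change of level alone, not on how true either level is.

Here the gap moves by 0.4 kcal/mol, which is within the allowance of 0.5 kcal/mol; and the order that is called at B3LYP-D3(BJ)/def2-SVP cannot be called at B3LYP-D3(BJ)/def2-TZVP.

How often such an estimate holds was counted on some computed cases of the class; for further cases it may hold less often.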